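Which bonds have to be made and broken in `CC(C)[C@@H](C)[c:2]1[n:7][s:4][c:3](=O)[o:8]1>>CC(C)[C@@H](C)[C:2]#[N+:7][S-:4].O=[C:3]=[O:8]`? The step drawn here, read from left to right, is a loss of carbon dioxide from a 1,3,4-oxathiazol-2-one to a nitrile sulfide. Start with the two bonds that break, C2-O8 and S4-C3. Where do they stand? Look at the ring on the left: it has five atoms, and you walk round it from C2 through N7, S4, C3 and O8 back to C2. What does each ring carbon bear? C2 is bonded to N7 and O8 inside the ring and, outside it, to the side chain. That side chain begins at a stereocentre carrying a hydrogen, a methyl group and an isopropyl group, and none of its bonds changes in this step. C3 is bonded to S4 and O8 inside the ring and bears a carbonyl oxygen outside it. So O8 bridges the two ring carbons, and you can see that cutting the two bonds named above divides the ring into two pieces: one holds C2, N7 and S4, the other C3 and O8 with the carbonyl oxygen.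

And the bonds to be made? Look for a pair of atoms that are apart on the left and bonded on the right, and you find none. The remaining changes lie in two bonds that are already drawn, C2-N7 and C3-O8. What is new on the right? C3-O8 rises to a double bond, so C3 now bears two double bonds to oxygen, in carbon dioxide. In the other molecule C2-N7 is drawn as a triple bond, N7 bears a positive formal charge, and S4 is a terminal atom with a negative formal charge.

Counted from the reactant at its lowest located minimum; in this class one molecule passes through the saddle point; all at B3LYP-D3(BJ)/def2-SVP, geometries and harmonic frequencies too, as an ideal gas at 298.15 K and 1 atm. A Gibbs free energy of activation adds to the electronic barrier the changes in zero-point energy, thermal enthalpy and, times minus the temperature, entropy. In electronic energy 32.0 kcal/mol, in free energy 29.1 kcal/mol: this reaction's correction comes to -2.9 kcal/mol. The entropy term alone comes to -1.3 kcal/mol: a single molecule keeps its translation and nearly all its rotation on the way to the saddle point. In the 197 reactions counted for this class the median correction is -3.4 kcal/mol, four in five from -4.0 kcal/mol to -2.9 kcal/mol; here it lies at the upper end of that range. Taking 3.4 kcal/mol off the electronic barrier of each of these reactions gave the one in free energy to within 0.6 kcal/mol in at least four cases in five: the margin to keep. 32.0 kcal/mol less 3.4 kcal/mol leaves 28.6 kcal/mol; computed: 29.1 kcal/mol; the gap, 0.5 kcal/mol, lies inside the margin.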